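Only the structures were open to the forecaster, together with the bonds that change, the level, the medium and the question asked; no number of the calculation was in its hands. The step as drawn is `COC[C:2](=[C:9]=[O:4])[C:7](C)=[O:3].CO[C:8]#[CH:6]>>COC[c:2]1[c:9](=[O:4])[cH:6][c:8](OC)[o:3][c:7]1C`. The step drawn here, read from left to right, is a [4+2] cycloaddition of an alpha-oxoketene with an alkyne to a 4H-pyran-4-one. Partner A is `COC[C:2](=[C:9]=[O:4])[C:7](C)=[O:3]`, which bears C2, O3, O4, C7 and C9, and partner B is `[CH:6]#[C:8]OC`, which bears C6 and C8. In partner A, C2 carries a methoxymethyl group and stands between two carbons: the ketene carbon C9, doubly bonded to O4, and the acetyl carbon C7, doubly bonded to O3. In partner B, C8 carries a methoxy group, and a triple bond joins it to C6, which bears the terminal hydrogen. Two new bonds form, O3-C8 and C9-C6. The product as drawn holds a six-membered ring with one ring oxygen and a ring ketone.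

The forecaster reasoned that O3, C7, C2 and C9 would act as a four-atom unit toward the alkyne. One would expect a strongly electrophilic C9, with its own carbonyl and its conjugation to the acetyl group through C2. The forecaster reasoned that the methoxy group on C8 would push electron density onto C6 and make that carbon the nucleophilic end. The forecaster concluded that C6 would attack C9 and that the methoxy oxygen would stabilize the partial positive charge on C8. O3-C8 should then close on this polarized arrangement, with the oxygen only beginning to approach C8 at the transition state. From the structures one would expect C9-C6 to be the advanced bond at that point, and one would expect O3-C8 to be still long. The forecaster reasoned that the orbital gap would be small and that little distortion would be needed, because the alkyne would only have to bend. Such a matched pair should react with a low barrier above the separated molecules. The forecaster concluded that a transition state with one bond barely started would sit early on the path.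

Geometry comes first, beginning with the new carbon-carbon bond at the ketene carbon. The optimised structure has a C9-C6 distance of 2.11 Å at the transition state. The forecast of 2.05 Å for C9-C6 was 0.06 Å too short, which counts as a hit. The oxygen end of the new ring comes next, where the calculation locates an O3-C8 distance of 2.62 Å. The forecast of 2.75 Å for O3-C8 was 0.13 Å too long, which counts as a hit. The finished ring has a C9-C6 distance of 1.45 Å at the product end of the path and an O3-C8 distance of 1.34 Å.

The energy of the climb to the saddle point is the next question. What follows is electronic energy at ωB97M-V/def2-TZVP on geometries from B3LYP-D3(BJ)/def2-SVP in the gas phase wherever nothing else is named, with each barrier counted from the separated molecules. The calculation puts the step at a barrier in electronic energy above the separated molecules at ωB97M-V/def2-TZVP//B3LYP-D3(BJ)/def2-SVP in the gas phase that comes to 10.7 kcal/mol. The blind forecast of 12.0 kcal/mol for the barrier in electronic energy above the separated molecules at ωB97M-V/def2-TZVP//B3LYP-D3(BJ)/def2-SVP in the gas phase was 1.3 kcal/mol too high, which counts as a hit. Over the whole step the computed balance is a reaction energy of -72.5 kcal/mol in electronic energy between the separate, relaxed molecules of the two sides at ωB97M-V/def2-TZVP//B3LYP-D3(BJ)/def2-SVP in the gas phase.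

How far have the bonds come at the saddle point? Charges are IAO charges and bond orders are Wiberg bond orders in the IAO basis, at B3LYP-D3(BJ)/def2-SVP. The bond order of C9-C6 at the transition state, 0.30, is larger than that of O3-C8, 0.03. Within partner A the structure shows a C7-C2 bond order of 1.14 at the transition state, a C2-C9 bond order of 1.45 and an O3-C7 bond order of 1.69. Partner B holds a C8-C6 bond order of 2.41. On charge, partner B has given up 0.23 e of charge at the transition state, and partner A has taken up 0.23 e of charge at the transition state. The path runs in one stage, and along the path C9-C6 changes before O3-C8. C9-C6 has made 27% of its change in bond order at the transition state, while O3-C8 has made 3% of its change in bond order. The two forming bonds have made 15% of their change in bond order on average. The blind forecast that the transition state would be early holds: this is an early transition state.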